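The groups around the reacting atoms can be read straight off the drawing: `C[C:2]1=[CH:5][CH:3]=[CH:4]CC1.C[C:8]#[C:1]C#N>>C[C@:2]12CC[C@H:4]([CH:3]=[CH:5]1)[C:1](C#N)=[C:8]2C`. On the ring partner, C2 carries a methyl group and is joined to a ring methylene. C4, at the other end of the diene, carries one hydrogen and sits beside the second ring methylene. On the alkyne, C8 carries a methyl group and C1 carries a cyano group. The two methyl-bearing carbons C2 and C8 are the pair drawn to bond, and C4 is drawn to bond to the cyano-bearing C1.

What has to change? Two bonds form, C2-C8 and C4-C1. C2-C5 and C3-C4 each drop to a single bond, C5-C3 rises to a double bond, and C8-C1 drops from a triple to a double bond. The six atoms C2, C5, C3, C4, C1 and C8 form the ring of the transition state.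

The step drawn here, read from left to right, is a Diels-Alder reaction with an alkyne as the dienophile.

How hard should the addition be? The forecaster reasoned that the ring kept the diene in its reactive shape at no conformational cost. The cyano group on C1 should draw electron density from the alkyne and lower its empty orbital, and that should speed the addition. The methyl group on C8 should blunt that effect somewhat. The forecaster judged the pairing of C4 with C1 and C2 with C8 to be the less favoured polar match. The forecaster concluded with a figure for the barrier.

And how much energy should the step release? The forecaster reasoned that two pi bonds became two sigma bonds and a triple bond became a double bond. That change should run strongly downhill. The bicyclic product and its new quaternary centre should take back part of that gain. The forecaster concluded with a figure for this energy too.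

How high is the climb in the calculation? One convention applies from here: unless the sentence names something else, read every energy as electronic energy at ωB97M-V/def2-TZVP on geometries from B3LYP-D3(BJ)/def2-SVP in the gas phase and every barrier as measured from the separated molecules. The saddle point stands at a barrier of 23.0 kcal/mol at ωB97M-V/def2-TZVP//B3LYP-D3(BJ)/def2-SVP in the gas phase, in electronic energy, above the separated molecules. The blind forecast of 23.0 kcal/mol for the barrier in electronic energy above the separated molecules at ωB97M-V/def2-TZVP//B3LYP-D3(BJ)/def2-SVP in the gas phase came out exactly right, which counts as a hit.

Does that figure stay put on the same geometries at other levels? One set of structures, the saddle point and the minima on both sides as optimised at B3LYP-D3(BJ)/def2-SVP, gives a barrier in electronic energy above the separated molecules in the gas phase of 17.7 kcal/mol at B3LYP-D3(BJ)/def2-SVP, 20.3 kcal/mol at B3LYP-D3(BJ)/def2-TZVP, 20.7 kcal/mol at M06-2X/6-31G(d), 18.3 kcal/mol at PBE0-D3(BJ)/def2-TZVP and 23.0 kcal/mol at ωB97M-V/def2-TZVP. Each of these can be set against the level that produced the geometries. Within one functional, with B3LYP-D3(BJ)/def2-SVP as the reference, B3LYP-D3(BJ)/def2-TZVP//B3LYP-D3(BJ)/def2-SVP gives a barrier, counted from the separated molecules, that is 2.6 kcal/mol higher, in electronic energy in the gas phase. Next, with B3LYP-D3(BJ)/def2-SVP as the reference, M06-2X/6-31G(d)//B3LYP-D3(BJ)/def2-SVP gives a barrier, counted from the separated molecules, that is 3.0 kcal/mol higher, in electronic energy in the gas phase. In the same comparison, with B3LYP-D3(BJ)/def2-SVP as the reference, PBE0-D3(BJ)/def2-TZVP//B3LYP-D3(BJ)/def2-SVP moves the barrier, counted from the separated molecules, by no more than 0.6 kcal/mol, in electronic energy in the gas phase: the two values count as about the same.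

Where does the step lead? This step has a -47.5 kcal/mol reaction energy at ωB97M-V/def2-TZVP//B3LYP-D3(BJ)/def2-SVP in the gas phase, in electronic energy, between the minima at the two ends of the path. It also has a -42.7 kcal/mol reaction energy at B3LYP-D3(BJ)/def2-SVP in the gas phase, in electronic energy, between the minima at the two ends of the path. It further shows a -51.8 kcal/mol reaction energy at ωB97M-V/def2-TZVP//B3LYP-D3(BJ)/def2-SVP in the gas phase, in electronic energy, between the separate, relaxed molecules of the two sides. The blind forecast of -44.0 kcal/mol for the reaction energy in electronic energy between the separate, relaxed molecules of the two sides at ωB97M-V/def2-TZVP//B3LYP-D3(BJ)/def2-SVP in the gas phase came out 7.8 kcal/mol too high.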